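What does it take for an amino group and a hydroxyl group on neighbouring atoms to trade places in one step?

The reactant is `C[N:3]([NH2:6])[CH:4](O)[OH:1]`, the product `C[N:3]([OH:1])[CH:4](O)[NH2:6]`. In the reactant N3 bears a methyl group, the amino nitrogen N6 and the carbon C4; C4 bears a hydrogen and two hydroxyl groups, one of them with O1. In the product O1 sits on N3 and N6 sits on C4.

Which bonds have to change? Two bonds break, C4-O1 and N3-N6. Two new bonds, C4-N6 and N3-O1, form. The bond between N3 and C4 is drawn single on both sides, so N3, C4, O1 and N6 make up a ring of four reacting atoms at the saddle point.

How long are the four changing bonds in that ring? The calculation gives lengths of 1.87 Å for C4-N6 and 2.12 Å for N3-O1 and 2.10 Å for C4-O1 and 1.96 Å for N3-N6 at the transition state.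

Lengths of bonds between different elements are awkward to set side by side. What measure allows it? For what comes next, charges are IAO charges and bond orders are Wiberg bond orders in the IAO basis, at B3LYP-D3(BJ)/def2-SVP on the data set's geometries.

How much bonding is there in the two breaking bonds? According to the calculation, the bond order of C4-O1 at the transition state, 0.22, is smaller than that of N3-N6, 0.51. As shares of the change between reactant and product, C4-O1 stands at 79% of its change in bond order at the transition state, and N3-N6 stands at 51% of its change in bond order.

And the two forming bonds? The calculation finds that C4-N6 stands at 38% of its change in bond order, and N3-O1 stands at 29% of its change in bond order.

How does the loss of O1 from C4 compare with what replaces it on each side? On the carbon side, at the transition state, C4-N6 is less advanced than C4-O1. On the oxygen side, C4-O1 is further along than N3-O1 at the transition state.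

With O1 held by two weak bonds, what charge does it carry, and what is left on the carbon? The calculation puts -0.76 e on O1 at the transition state and 0.38 e on C4.

Does the saddle point look like one side or the other? By the calculation, the four forming and breaking bonds have made 49% of their change in bond order on average, and this is a central transition state.

Now the energies, and a word on them: what follows is electronic energy at B3LYP-D3/TZVP in the gas phase wherever nothing else is named, with each barrier counted from the reactant as the data set optimised it on its own. The RGD1 data set gives the energies, at B3LYP-D3/TZVP; ours, on the set's geometries, are the bond orders and charges, at B3LYP-D3(BJ)/def2-SVP; the set assigned the saddle point to this reaction with a trained classifier, and it reports no path followed from it at a DFT level.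

How high is the climb for this four-membered exchange? The calculation gives a barrier in electronic energy at B3LYP-D3/TZVP in the gas phase (above the reactant as the data set optimised it on its own) that comes to 90.3 kcal/mol.

How do the two sides compare? The calculation gives a 15.9 kcal/mol reaction energy in electronic energy at B3LYP-D3/TZVP in the gas phase (between the molecules of the two sides, each as the data set optimised it on its own).

And the way back? For the reverse reaction the calculation gives a 74.4 kcal/mol reverse barrier in electronic energy at B3LYP-D3/TZVP in the gas phase (above the product as the data set optimised it on its own).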